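On the alkene side of `[CH:5]#[N+:4][S-:9].COC(=O)O[CH:3]=[C:2](C)C>>COC(=O)O[C@@H:3]1[CH:5]=[N:4][S:9][C:2]1(C)C`, C3 carries the carbonate oxygen and one hydrogen, while C2 carries two methyl groups. The other partner is a chain of three atoms: C5 with one hydrogen, N4 with a formal positive charge and S9 with a formal negative charge, and C5 is joined to N4 by a triple bond. The step drawn here, read from left to right, is a 1,3-dipolar cycloaddition of a nitrile sulfide to an alkene. C5-C3 forms at the oxygen-bearing carbon and S9-C2 forms at the carbon with the two methyl groups. C3-C2 drops to a single bond, and C5-N4 stands as a double bond in the product as drawn. The product `COC(=O)O[C@@H]1C=NSC1(C)C` holds a five-membered ring, with the carbonate still attached to it.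

The forecaster pictured the dipole as high in energy and weakly bound, and it expected a ready addition to this alkene. The oxygen on C3 was thought to ease the addition, while the two methyl groups on C2 should hinder it. For the overall change the forecaster expected a strongly exothermic step, since two strong sigma bonds would replace two pi bonds. One of those pi bonds would come from a fragile dipole, and the new ring should cost little.

For the energies of this step, the level is ωB97M-V/def2-TZVP//B3LYP-D3(BJ)/def2-SVP in the gas phase and the energies are given in electronic energy, unless something else is named; a barrier is counted from the separated molecules. The climb to the saddle point comes to a barrier of 11.6 kcal/mol in electronic energy above the separated molecules at ωB97M-V/def2-TZVP//B3LYP-D3(BJ)/def2-SVP in the gas phase. The blind forecast of 12.0 kcal/mol for the barrier in electronic energy above the separated molecules at ωB97M-V/def2-TZVP//B3LYP-D3(BJ)/def2-SVP in the gas phase came out 0.4 kcal/mol too high, which counts as a hit. Zero-point energy is the first correction, and it leads to a barrier of 12.8 kcal/mol in electronic energy with zero-point energy above the separated molecules at ωB97M-V/def2-TZVP//B3LYP-D3(BJ)/def2-SVP in the gas phase. Enthalpy gives a barrier of 12.0 kcal/mol in enthalpy above the separated molecules at ωB97M-V/def2-TZVP//B3LYP-D3(BJ)/def2-SVP in the gas phase. Free energy is the next kind, and it gives a barrier of 24.4 kcal/mol in free energy (harmonic, 1 atm) above the separated molecules at ωB97M-V/def2-TZVP//B3LYP-D3(BJ)/def2-SVP in the gas phase. Treating the low modes after Grimme leads to a barrier of 24.5 kcal/mol in free energy (low modes after Grimme, 1 atm) above the separated molecules at ωB97M-V/def2-TZVP//B3LYP-D3(BJ)/def2-SVP in the gas phase. The standard state of a free energy for dissolved species is the fixed concentration, counted in moles per litre, at which each species is taken to stand, whereas a gas-phase value refers to a fixed pressure. With that standard state, the harmonic treatment gives a barrier of 22.5 kcal/mol in free energy (harmonic, 1 M) above the separated molecules at ωB97M-V/def2-TZVP//B3LYP-D3(BJ)/def2-SVP in the gas phase. The low modes after Grimme give a barrier of 22.7 kcal/mol in free energy (low modes after Grimme, 1 M) above the separated molecules at ωB97M-V/def2-TZVP//B3LYP-D3(BJ)/def2-SVP in the gas phase.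

What remains is the energy of the product side. The step shows a reaction energy in electronic energy between the minima at the two ends of the path at B3LYP-D3(BJ)/def2-SVP in the gas phase that comes to -31.5 kcal/mol. It also shows a reaction energy in electronic energy between the minima at the two ends of the path at ωB97M-V/def2-TZVP//B3LYP-D3(BJ)/def2-SVP in the gas phase that comes to -41.3 kcal/mol. The calculation also finds a reaction energy in electronic energy between the separate, relaxed molecules of the two sides at ωB97M-V/def2-TZVP//B3LYP-D3(BJ)/def2-SVP in the gas phase that comes to -50.8 kcal/mol. The blind forecast of -45.0 kcal/mol for the reaction energy in electronic energy between the separate, relaxed molecules of the two sides at ωB97M-V/def2-TZVP//B3LYP-D3(BJ)/def2-SVP in the gas phase came out 5.8 kcal/mol too high.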